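`[Cl:4][C:8][Cl:9].C[C:6]#[CH:1]`

Two chlorine atoms, Cl4 and Cl9, sit on the carbene carbon C8 of `[Cl:4][C:8][Cl:9]`, and C8 carries nothing else: it bears neither a hydrogen nor a carbon substituent. In `[CH:1]#[C:6]C` a methyl group sits on the alkyne carbon C6, and the other alkyne carbon, C1, bears a hydrogen. With labels on the reacting atoms, the step is `[Cl:4][C:8][Cl:9].C[C:6]#[CH:1]>>C[C:6]1=[CH:1][C@@:8]1([Cl:4])[Cl:9]`. The step drawn here, read from left to right, is an addition of a singlet carbene to an alkyne (a cyclopropene forms).

The carbene is drawn neutral, with two single bonds at C8. The alkyne is drawn neutral as well, a chain of three carbons with its triple bond between C1 and C6. The two ends of that triple bond differ as drawn, one carrying the methyl group and the other the hydrogen. The two substituents on C8 are alike as drawn, both being chlorine. Two bonds form, C8-C1 and C8-C6, and both of them are made at the same atom, C8, which is joined to each carbon of the alkyne in the same step. C1-C6, a triple bond in the alkyne, is a double bond in the product. Every atom of the two reactants stands in the product, and no atom or fragment leaves. What is new in the product is a three-membered ring of C1, C6 and C8 with its double bond between C1 and C6; C8 now bears two ring bonds beside its two chlorine atoms, while the hydrogen remains on C1 and the methyl group on C6.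

Electronic energies in the gas phase, barriers from the complex of the two partners; both levels on geometries from B3LYP-D3(BJ)/def2-SVP. A complex of the two molecules lies 4.3 kcal/mol below them at B3LYP-D3(BJ)/def2-SVP, and the saddle point 0.6 kcal/mol below them: counted from the separated molecules the barrier would be negative, so the barriers here count from the complex. Keep basis-set superposition in mind: with a double-zeta basis, partners that sit close use each other's basis functions, so the complex and the saddle point both come out a few kcal/mol too low relative to the separated molecules. Between B3LYP-D3(BJ)/def2-SVP and ωB97M-V/def2-TZVP this step's barrier moves by +3.1 kcal/mol: from 3.7 kcal/mol to 6.8 kcal/mol. For that change the class's median is +3.5 kcal/mol over 111 steps computed alike; eight of ten lie between +2.4 kcal/mol and +5.5 kcal/mol; this step lies inside that span. A next step of this class computed alike: its barrier at B3LYP-D3(BJ)/def2-SVP plus the class's median, give or take 2.0 kcal/mol, is what to expect at ωB97M-V/def2-TZVP: it held in eight of ten or more of these steps. On this step itself 3.7 kcal/mol with the median added gives 7.2 kcal/mol, 0.4 kcal/mol from the 6.8 kcal/mol at ωB97M-V/def2-TZVP: within that allowance; with nothing added the two barriers lie 3.1 kcal/mol apart; this step is itself among the 111 steps counted.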